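`C=C/[CH:1]=[N+:9](/C)[O-:4].FC[C:2]#[CH:3]>>C=C[C@H:1]1[N:9](C)[O:4][C:2](CF)=[CH:3]1`

`C=C/[CH:1]=[N+:9](/C)[O-:4].FC(F)(F)C[C:2]#[CH:3]>>C=C[C@H:1]1[N:9](C)[O:4][C:2](CC(F)(F)F)=[CH:3]1`

One class holds both reactions shown: taken from left to right as drawn, either one is a 1,3-dipolar cycloaddition of a nitrone to an alkyne.

The two reactions differ at one place: the methylene carbon attached to C2 carries a fluorine atom in the fluoro member and a trifluoromethyl group in the trifluoromethyl member. On the left-hand side of each reaction stand two separate molecules: the nitrone, with C1 doubly bonded to N9, a positive formal charge on N9 and a negative formal charge on O4, and the terminal alkyne, with C2 triply bonded to C3. On the right-hand side stands one molecule, a five-membered ring of C1, N9, O4, C2 and C3 that carries no formal charges. Two bonds are new on that side, C1-C3 and O4-C2, in both members. No bond is lost outright: C1-N9 drops to a single bond, and C3-C2 drops to a double bond. On both sides of each reaction, the methylene carbon stands on C2, next to an atom whose bonds change. The fluorine atom or trifluoromethyl group is attached to that methylene carbon, one bond beyond it and on no atom of the ring.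

Neither the kind of energy nor the medium changes: each number is an electronic reaction energy in the gas phase; the same structures, those optimised at B3LYP-D3(BJ)/def2-SVP, are used at both levels; two reaction energies within 1.0 kcal/mol of each other are too close to call; otherwise the more negative one is named as the lower; one definition serves both members: right-hand side less left-hand side, taken between the separate, relaxed molecules of the two sides.

At B3LYP/def2-SVP, -39.3 kcal/mol is computed as the reaction energy of the fluoro member, -37.6 kcal/mol as that of the trifluoromethyl member; the difference comes to 1.7 kcal/mol, and the lower value belongs to the fluoro member.

The fluoro member has a reaction energy of -44.9 kcal/mol at B3LYP-D3(BJ)/def2-SVP, the trifluoromethyl member one of -44.1 kcal/mol; neither is named as the lower, since 0.8 kcal/mol is too close to call.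

The trifluoromethyl member's reaction energy less the fluoro member's equals the energy of an exchange on paper, in which the trifluoromethyl member's reaction runs forwards and the fluoro member's backwards.

As the level changes, the fluoro member's reaction energy shifts by -5.6 kcal/mol, the trifluoromethyl member's by -6.5 kcal/mol; the difference reads +1.7 kcal/mol at B3LYP/def2-SVP and +0.8 kcal/mol at B3LYP-D3(BJ)/def2-SVP and so changes by 0.9 kcal/mol.

The count for this class covers 482 pairs built from 461 reactions: by size, reaction energies shift by 6.6 kcal/mol in the median and differences change by 0.6 kcal/mol; eight in ten differences change by no more than 1.2 kcal/mol; a lower member can be named at B3LYP/def2-SVP in 345 pairs: at B3LYP-D3(BJ)/def2-SVP the same member is lower in 291, the other in 1, and the call is too close in 53; this pair was itself counted for the class.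

For a pair of the class that was not counted, take the difference as it stands at B3LYP/def2-SVP and use that value at B3LYP-D3(BJ)/def2-SVP: eight pairs out of ten stay within 1.2 kcal/mol; of the 345 ranked pairs the ranking survives in 291; one reaction energy alone shifts by 6.6 kcal/mol in the median, at least double the 0.6 kcal/mol of a difference; what is measured is the change of level, not the error of either level.

In this pair the difference changes by 0.9 kcal/mol, within the rule's 1.2 kcal/mol; the ranking that can be given at B3LYP/def2-SVP, with the fluoro member lower, is too close to call at B3LYP-D3(BJ)/def2-SVP.

How often such an estimate holds was counted on some computed cases of the class; for further cases it may hold less often.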